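Bonds to make and break in `c1coc([C:7]#[CH:3])c1.C[S:5][OH:4]>>C[S@:5](/[CH:3]=[CH:7]/c1ccco1)=[O:4]`: C7-H4 and C3-S5 form, O4-H4 breaks. The step drawn here, read from left to right, is a syn addition of a sulfenic acid to an alkyne over five centres, giving the vinyl sulfoxide. The alkyne is `[CH:3]#[C:7]c1ccco1`, a furan with an ethynyl group on the ring carbon next to the ring oxygen. In that group C7 is the inner alkyne carbon, bonded to the furan ring, and C3 is the outer one, which carries a hydrogen of its own. The other molecule is the sulfenic acid `C[S:5][OH:4]`: S5 bears a methyl group and O4, and O4 bears H4. H4 passes from O4 to C7, and S5 bonds to C3. C7-C3 is drawn triple in the alkyne and double in `C[S@@:5](=[O:4])/[CH:3]=[CH:7]/c1ccco1`. In the product C7 carries the furan ring and the former H4, and C3 carries S5 and its original hydrogen. S5 and the furan ring stand trans across that double bond, which puts S5 and H4 cis. S5 now bears the methyl group, C3 and a doubly bonded O4, and it is drawn as a stereocentre. Barriers are heights above the separated molecules; the geometries are those optimised in the gas phase, and a solvent model enters by single-point energies on them; every barrier here is an electronic energy at B3LYP-D3(BJ)/def2-SVP. In the gas phase this step's barrier is 6.4 kcal/mol; in a conductor-like polarizable continuum model of acetonitrile it is 8.8 kcal/mol: a change of +2.4 kcal/mol. With 338 steps of this class counted, the shift of the barrier has +3.0 kcal/mol as its median and +2.3 kcal/mol to +3.7 kcal/mol as the span of eight in ten; this step belongs to those counted and lies within that span. Turning to a further step of this class, the class's rule gives that step's barrier in the conductor-like model of acetonitrile as the one in the gas phase plus 3.0 kcal/mol, plus or minus 0.7 kcal/mol, the span's greatest distance from the median; the margin is on the shift alone, not on how true the continuum model is. With this step's own numbers the rule reads 6.4 kcal/mol plus 3.0 kcal/mol, or 9.4 kcal/mol; the barrier computed in the conductor-like model of acetonitrile is 8.8 kcal/mol; the gap, 0.6 kcal/mol, lies inside the margin; the barrier in the gas phase, left as it is, lies 2.4 kcal/mol from the value computed in the conductor-like model of acetonitrile.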